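`COC(=O)C[C:3](C)([CH3:8])[Se@:4](C)=[O:5]`

Let us look at the carbon C3 on the board: it carries two methyl groups, a methylene that leads on to the ester group, and the selenium Se4. One of those methyl groups is C8, and H8 is one of its hydrogens. Se4 carries a methyl group of its own and the oxygen O5. The whole change, with labels, is `COC(=O)C[C:3](C)([CH3:8])[Se@:4](C)=[O:5]>>COC(=O)C[C:3](C)=[CH2:8].C[Se:4][OH:5]`.

The step drawn here, read from left to right, is a selenoxide syn elimination.

Two bonds break, C3-Se4 and H8-C8, and one forms, H8-O5. C8-C3 rises to a double bond, and Se4-O5 drops to a single bond. The products are `C=C(C)CC(=O)OC` and `C[Se]O`.

So what could one say from the drawing alone? The forecaster reasoned that the carbon-selenium bond at this tertiary carbon would be weak. The forecaster argued that the oxygen on selenium would be strongly basic and that the new alkene would be fairly stable. It judged that the ester group would stand too far from C3 to conjugate with the new double bond. It reasoned that the hydrogen transfer would need bending, and that this should keep the barrier from being very low. For the step as a whole, the forecaster thought that the new carbon-carbon double bond and the new acid would pay for the bonds lost. It expected the two product molecules to lie below the reactant in electronic energy.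

Now we want numbers, and we begin with a convention: unless the sentence names something else, read every energy as electronic energy at ωB97M-V/def2-TZVP on geometries from B3LYP-D3(BJ)/def2-SVP in the gas phase and every barrier as measured from the reactant at its lowest located minimum. The saddle point of this step stands at a 24.4 kcal/mol barrier at ωB97M-V/def2-TZVP//B3LYP-D3(BJ)/def2-SVP in the gas phase, in electronic energy, above the reactant at its lowest located minimum. The blind forecast of 22.0 kcal/mol for the barrier in electronic energy above the reactant at its lowest located minimum at ωB97M-V/def2-TZVP//B3LYP-D3(BJ)/def2-SVP in the gas phase lies 2.4 kcal/mol under the calculated value.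

That is the bare electronic number, and we can now walk through the other kinds of energy on the same structures. Zero-point energy enters next, and the calculation has a 21.0 kcal/mol barrier at ωB97M-V/def2-TZVP//B3LYP-D3(BJ)/def2-SVP in the gas phase, in electronic energy with zero-point energy, above the reactant at its lowest located minimum. Enthalpy comes after it, with a 20.7 kcal/mol barrier at ωB97M-V/def2-TZVP//B3LYP-D3(BJ)/def2-SVP in the gas phase, in enthalpy, above the reactant at its lowest located minimum.

The free energy of activation is the difference in Gibbs free energy between the transition state and the reactant, at a given temperature and standard state. We write a 20.7 kcal/mol barrier at ωB97M-V/def2-TZVP//B3LYP-D3(BJ)/def2-SVP in the gas phase, in free energy (harmonic, 1 atm), above the reactant at its lowest located minimum for the harmonic version. The low modes get another treatment in a 20.9 kcal/mol barrier at ωB97M-V/def2-TZVP//B3LYP-D3(BJ)/def2-SVP in the gas phase, in free energy (low modes after Grimme, 1 atm), above the reactant at its lowest located minimum. Changing the standard state, we arrive at a 20.7 kcal/mol barrier at ωB97M-V/def2-TZVP//B3LYP-D3(BJ)/def2-SVP in the gas phase, in free energy (harmonic, 1 M), above the reactant at its lowest located minimum, and for the low-mode version at a 20.9 kcal/mol barrier at ωB97M-V/def2-TZVP//B3LYP-D3(BJ)/def2-SVP in the gas phase, in free energy (low modes after Grimme, 1 M), above the reactant at its lowest located minimum.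

Now we keep the geometries and change the method. One set of structures, the saddle point and the minima on both sides as optimised at B3LYP-D3(BJ)/def2-SVP, gives a barrier in electronic energy above the reactant at its lowest located minimum in the gas phase of 16.6 kcal/mol at B3LYP-D3(BJ)/def2-SVP, 21.0 kcal/mol at PBE0-D3(BJ)/def2-TZVP, 21.8 kcal/mol at ωB97X-D/def2-SVP and 24.4 kcal/mol at ωB97M-V/def2-TZVP. Two shifts can be read against the method that made the geometries. With B3LYP-D3(BJ)/def2-SVP as the reference, PBE0-D3(BJ)/def2-TZVP//B3LYP-D3(BJ)/def2-SVP gives a barrier, counted from the reactant at its lowest located minimum, that is 4.4 kcal/mol higher, in electronic energy in the gas phase. Likewise, with B3LYP-D3(BJ)/def2-SVP as the reference, ωB97X-D/def2-SVP//B3LYP-D3(BJ)/def2-SVP gives a barrier, counted from the reactant at its lowest located minimum, that is 5.2 kcal/mol higher, in electronic energy in the gas phase.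

Where does the step lead? The path ends with a reaction energy of -5.4 kcal/mol at ωB97M-V/def2-TZVP//B3LYP-D3(BJ)/def2-SVP in the gas phase, in electronic energy, between the minima at the two ends of the path. The same minima carry a reaction energy of -8.2 kcal/mol at B3LYP-D3(BJ)/def2-SVP in the gas phase, in electronic energy, between the minima at the two ends of the path. The two sides finish with a reaction energy of 3.5 kcal/mol at ωB97M-V/def2-TZVP//B3LYP-D3(BJ)/def2-SVP in the gas phase, in electronic energy, between the separate, relaxed molecules of the two sides. The blind forecast of -8.0 kcal/mol for the reaction energy in electronic energy between the separate, relaxed molecules of the two sides at ωB97M-V/def2-TZVP//B3LYP-D3(BJ)/def2-SVP in the gas phase lies 11.5 kcal/mol under the calculated value.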